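What could the forecaster see, and what stayed hidden from it? It was given the structures, the bonds that change and the question, and it saw no number from the calculation. The step as drawn is `O=c1o[cH:1][cH:5][cH:9][cH:4]1.C[C:3](C)=[CH:2]Cl>>C[C:3]1(C)[C@@H:1]2OC(=O)[C@@H:4]([CH:9]=[CH:5]2)[C@H:2]1Cl`.

The step drawn here, read from left to right, is a Diels-Alder reaction of a 2-pyrone with an alkene.

Which atoms take part? Partner A is `O=c1[cH:4][cH:9][cH:5][cH:1]o1`, which bears C1, C4, C5 and C9, and partner B is `C[C:3](C)=[CH:2]Cl`, which bears C2 and C3. In partner A, C1 is the ring carbon bonded to the ring oxygen, and C4 is the ring carbon next to the carbonyl group. In partner B, C3 carries two methyl groups and C2 carries the chlorine. Two bonds form, C4-C2 and C1-C3, and the product is a bicyclic lactone bridged by the ester group.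

How long should the two new bonds be at the saddle point? The forecaster reasoned that the two methyl groups on C3 would hinder approach at that end, so C1-C3 should stay long. It reasoned that C2 would act as the donor end, and it mistook C4 for the acceptor-like terminus, which in this 2-pyrone is C1. On that mistaken premise, the pairing should bring C4-C2 close to a typical forming-bond distance, while C1-C3 should stay well beyond it.

How high should the barrier be? The forecaster reasoned that partner A would have to give up its ring delocalization. It expected no help from a conjugating acceptor group on partner B, and it expected the two methyl groups to add cost. It thought the ring would hold the diene in its reactive shape, and it thought the chlorine would supply some polarization. From these points the forecaster inferred a single figure for the barrier.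

Where should the transition state sit on the path? The forecaster reasoned that one bond would be well developed while the other would be barely begun. It concluded that the transition state should be neither early nor late.

How high is the climb in the calculation? What follows is electronic energy at ωB97M-V/def2-TZVP on geometries from B3LYP-D3(BJ)/def2-SVP in the gas phase wherever nothing else is named, with each barrier counted from the separated molecules. The step as a whole has a reaction energy in electronic energy between the separate, relaxed molecules of the two sides at ωB97M-V/def2-TZVP//B3LYP-D3(BJ)/def2-SVP in the gas phase that comes to -27.6 kcal/mol. One figure for the climb is a barrier of 19.9 kcal/mol in electronic energy above the separated molecules at B3LYP-D3(BJ)/def2-SVP in the gas phase. The other is a barrier of 24.4 kcal/mol in electronic energy above the separated molecules at ωB97M-V/def2-TZVP//B3LYP-D3(BJ)/def2-SVP in the gas phase. The blind forecast of 25.0 kcal/mol for the barrier in electronic energy above the separated molecules at ωB97M-V/def2-TZVP//B3LYP-D3(BJ)/def2-SVP in the gas phase was 0.6 kcal/mol too high, which counts as a hit.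

What does the saddle point cost each partner? The electronic distortion energy of partner B at B3LYP-D3(BJ)/def2-SVP in the gas phase, 17.5 kcal/mol, is smaller than that of partner A, 24.1 kcal/mol. Against that cost stands an electronic interaction energy of -21.6 kcal/mol between the two distorted partners at the transition state at B3LYP-D3(BJ)/def2-SVP in the gas phase.

Which frontier orbitals lie closest? The gap from the HOMO of partner B to the LUMO of partner A at B3LYP-D3(BJ)/def2-SVP, 4.6 eV, is smaller than the gap from the HOMO of partner A to the LUMO of partner B at B3LYP-D3(BJ)/def2-SVP, 6.9 eV.

What are the two new bonds like in the saddle-point geometry? The optimised structure has C4-C2 at 2.24 Å at the transition state. The forecast of 2.15 Å for C4-C2 was 0.09 Å too short, which counts as a hit. It also has C1-C3 at 2.16 Å. The forecast of 2.60 Å for C1-C3 was 0.44 Å too long. The reference points are C4-C2 at 1.55 Å at the product end of the path and C1-C3 at 1.56 Å.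

What has happened to the electrons by then? By bond order is meant the Wiberg bond order in the IAO basis, by charge the IAO charge, at B3LYP-D3(BJ)/def2-SVP. Partner B has given up 0.05 e of charge at the transition state, and partner A has taken up 0.05 e of charge at the transition state.

The forming bonds show a bond order of 0.37 for C4-C2 at the transition state and a bond order of 0.40 for C1-C3. Inside partner A the ring bonds show a bond order of 1.50 for C9-C5, a bond order of 1.34 for C4-C9 and a bond order of 1.33 for C5-C1. The drawn double bond of partner B shows a bond order of 1.39 for C2-C3.

Where does this place the transition state on the path? The path has a single stage. C4-C2 stands at 39% of its change in bond order at the transition state, and C1-C3 stands at 43% of its change in bond order. On average the two forming bonds stand at 41% of their change in bond order, with a synchronicity of 0.95 at the transition state. The two bonds are more evenly formed than in the forecaster's guess of one well developed and the other barely begun. The blind forecast that the transition state would be central holds: this is a central transition state.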